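I start where the forecaster started, with the drawing and nothing else: `C[N:8](C)CC1CC1.C=C[CH2:5][F:6]>>C=C[CH2:5][N+:8](C)(C)CC1CC1.[F-:6]`.

The forecaster's first thought was that N8 would attack C5 from the side opposite F6. The step drawn here, read from left to right, is a Menshutkin reaction (an amine with an alkyl halide). Partner A is `C[N:8](C)CC1CC1`, which bears N8, and partner B is `C=C[CH2:5][F:6]`, which bears C5 and F6.

I read the drawing next. N8 carries two methyl groups and a cyclopropylmethyl group. C5 carries F6 and a vinyl group. N8-C5 forms and C5-F6 breaks. Two neutral molecules go in, and a cation and a fluoride ion come out.

Now I follow the forecaster step by step. It reasoned that the leaving group would be the main issue. It thought fluoride would leave poorly because the carbon-fluorine bond would be strong and short. It argued that the vinyl group would let the partial bonds delocalize into the double bond. The forecaster reasoned that this would lower the barrier and allow slightly longer partial bonds. It still expected the poor leaving group to raise the barrier. The forecaster expected the carbon-fluorine bond to stretch a long way before the new nitrogen-carbon bond was well developed. That would push the transition state toward the product side. It concluded that the transition state would be late with the departure of fluoride as the main event. It expected the new nitrogen-carbon bond to be substantially developed but still unfinished. It expected C5-F6 to be clearly stretched from its normal length.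

I write those commitments down and leave them alone. Then I take the calculation item by item: distances, then bonds, then energy.

I begin with the path itself. The path has a single stage. I go to the saddle point and look at the line of attack. The optimised structure has an angle N8-C5-F6 of 165° at the transition state.

Now the forming bond. For scale, the calculation has N8-C5 at 1.53 Å at the product end of the path. The optimised saddle point has N8-C5 at 2.18 Å at the transition state. The forecast of 1.98 Å for N8-C5 came out 0.20 Å too short.

Then the breaking bond. My starting point is C5-F6 at 1.43 Å at the reactant end of the path. The computed structure has C5-F6 at 1.94 Å at the transition state. On this second distance, the forecast of 1.92 Å for C5-F6 came out 0.02 Å too short, which counts as a hit.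

Distances alone leave me short of the look of the saddle point, so I turn to the bonds themselves. By bond order is meant the Wiberg bond order in the IAO basis, by charge the IAO charge, at B3LYP-D3(BJ)/ma-def2-SVP (with p functions on hydrogen). The computed structure has an N8-C5 bond order of 0.34 at the transition state and a C5-F6 bond order of 0.34. N8-C5 stands at 37% of its change in bond order. C5-F6 stands at 61% of its change in bond order. On average the two forming and breaking bonds stand at 49% of their change in bond order. The blind forecast that the transition state would be late does not hold: this is a central transition state.

Where does the charge go? Partner A has given up 0.31 e of charge at the transition state, and partner B has taken up 0.31 e of charge at the transition state. I check the leaving atom. The calculation starts from F6 with a charge of -0.39 e at the reactant end of the path and arrives at F6 with a charge of -0.73 e at the transition state.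

Now I need energies. Energies are given in electronic energy at ωB97X-D/def2-TZVP//B3LYP-D3(BJ)/ma-def2-SVP (with p functions on hydrogen) in a conductor-like polarizable continuum model of acetonitrile, unless something else is named, and a barrier is counted from the complex of the two partners; the geometries were optimised in that medium too.

The orbitals of the two partners come next. The gap from the HOMO of partner B to the LUMO of partner A at B3LYP-D3(BJ)/ma-def2-SVP (with p functions on hydrogen), 8.1 eV, is larger than the gap from the HOMO of partner A to the LUMO of partner B at B3LYP-D3(BJ)/ma-def2-SVP (with p functions on hydrogen), 5.1 eV.

I move on to what each partner pays to reach the saddle geometry. The electronic distortion energy of partner A at B3LYP-D3(BJ)/ma-def2-SVP (with p functions on hydrogen) in a conductor-like polarizable continuum model of acetonitrile, 1.0 kcal/mol, is smaller than that of partner B, 28.6 kcal/mol. Set against that stands an electronic interaction energy of -16.1 kcal/mol between the two distorted partners at the transition state at B3LYP-D3(BJ)/ma-def2-SVP (with p functions on hydrogen) in a conductor-like polarizable continuum model of acetonitrile.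

I note the two ends of the path. Between them lies a reaction energy of -6.1 kcal/mol in electronic energy between the minima at the two ends of the path at ωB97X-D/def2-TZVP//B3LYP-D3(BJ)/ma-def2-SVP (with p functions on hydrogen) in a conductor-like polarizable continuum model of acetonitrile.

One question remains: how high is the climb, level by level? With the saddle point and the minima on both sides kept as optimised at B3LYP-D3(BJ)/ma-def2-SVP (with p functions on hydrogen), the barrier in electronic energy above the complex of the two partners in a conductor-like polarizable continuum model of acetonitrile comes to 15.7 kcal/mol at B3LYP-D3(BJ)/ma-def2-SVP (with p functions on hydrogen), 18.5 kcal/mol at B3LYP-D3(BJ)/def2-TZVP, 22.4 kcal/mol at PBE0-D3(BJ)/def2-TZVP, 23.9 kcal/mol at ωB97M-V/def2-TZVP and 24.1 kcal/mol at ωB97X-D/def2-TZVP. The blind forecast of 29.0 kcal/mol for the barrier in electronic energy above the complex of the two partners at ωB97X-D/def2-TZVP//B3LYP-D3(BJ)/ma-def2-SVP (with p functions on hydrogen) in a conductor-like polarizable continuum model of acetonitrile came out 4.9 kcal/mol too high.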